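Start with `CC1=[N:4][CH2:1][CH2:2]O1`, a five-membered ring. C1 is a ring methylene carbon bonded to N4 on one side and to C2 on the other, and it carries H1. C2 is the neighbouring methylene carbon, and it is bonded to the ring oxygen. N4 is doubly bonded to the carbon that bears the methyl group and the same oxygen. In the product `CC(O[CH3:2])=[N+:4]=[CH-:1]` the ring is open. C2 has become the carbon of a methoxy group, and C1 is left as a terminal carbon with a formal negative charge next to a positively charged N4.

Reading one drawing against the other gives the bond changes. C1-C2 breaks, which opens the ring. C1-H1 breaks and C2-H1 forms, so the hydrogen moves over to the neighbouring carbon. At the saddle point the reacting atoms form a ring of three atoms.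

How high is the climb for a step that gives up a carbon-carbon bond and leaves charges on adjacent atoms? And how much does the answer depend on the method chosen? A convention comes ahead of any value: energies are given in electronic energy at B3LYP-D3(BJ)/def2-SVP in the gas phase, unless something else is named, and a barrier is counted from the minimum at the reactant end of the path.

All structures along this path were optimised at B3LYP-D3(BJ)/def2-SVP. For the ring opening the calculation gives a barrier of 75.7 kcal/mol in electronic energy above the minimum at the reactant end of the path at B3LYP-D3(BJ)/def2-SVP in the gas phase. Between the two ends of the path it gives a reaction energy of 54.8 kcal/mol in electronic energy between the minima at the two ends of the path at B3LYP-D3(BJ)/def2-SVP in the gas phase.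

Next comes the same functional with its dispersion term left off. The calculation then gives a barrier of 76.1 kcal/mol in electronic energy above the minimum at the reactant end of the path at B3LYP/def2-SVP//B3LYP-D3(BJ)/def2-SVP in the gas phase, along with a reaction energy of 54.5 kcal/mol in electronic energy between the minima at the two ends of the path at B3LYP/def2-SVP//B3LYP-D3(BJ)/def2-SVP in the gas phase. Set beside the geometry's own level, going from B3LYP-D3(BJ)/def2-SVP to B3LYP/def2-SVP//B3LYP-D3(BJ)/def2-SVP, in electronic energy in the gas phase, moves the barrier, counted from the minimum at the reactant end of the path, by 0.3 kcal/mol, which counts as about the same.

Then the other functional, with its own basis set. Here the calculation gives a barrier of 85.4 kcal/mol in electronic energy above the minimum at the reactant end of the path at M06-2X/def2-TZVP//B3LYP-D3(BJ)/def2-SVP in the gas phase, along with a reaction energy of 59.1 kcal/mol in electronic energy between the minima at the two ends of the path at M06-2X/def2-TZVP//B3LYP-D3(BJ)/def2-SVP in the gas phase. As for the shift, going from B3LYP-D3(BJ)/def2-SVP to M06-2X/def2-TZVP//B3LYP-D3(BJ)/def2-SVP, in electronic energy in the gas phase, raises the barrier, counted from the minimum at the reactant end of the path, by 9.6 kcal/mol.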